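A: Start with the drawing, `[H]/N=[C:4](\N)[CH2:3][N:2](C)[CH2:1]O`. N2 is an amine nitrogen with three carbon neighbours: a methyl group, the methylene carbon C3, and C1. C1 bears a hydroxyl group and the hydrogen H1. C3 is joined to C4, the amidine carbon, which holds an imine nitrogen and an amino group.

B: And the products?

A: `C[N+:2]([CH-:1]O)=[CH2:3]` and `[H]/N=[CH:4]\N`. The C3-C4 bond breaks. The C1-H1 bond breaks as well, and C4-H1 forms. In the drawn product N2 has a formal positive charge and a double bond to C3, and C1 has a formal negative charge. The reacting atoms C4, H1, C1, N2 and C3 make a ring of five atoms in the transition state.

B: What would one expect from the structures alone?

A: The forecaster reasoned that C4 would accept the hydrogen poorly with two nitrogen atoms already attached to it. It thought that the product with separated charges would be costly with nothing around to support it. From this the forecaster expected a costly climb and a transition state lying late. On the sequence, the forecaster pictured the lone pair on N2 pushing toward C3, so that C3-C4 would stretch first. The hydrogen should move only after that, and the path would then run in two stages through one transition state.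

B: Conventions next, since we are about to quote values.

A: For the energies, barriers are counted from the minimum at the reactant end of the path; unless something else is named they are given in electronic energy, in the gas phase, at B3LYP-D3(BJ)/def2-SVP. For the electronic descriptors, the charges are IAO charges and the bond orders are of Wiberg's kind, in the IAO basis.

B: Then go to the top of the path. Where do H1 and the two carbons stand there?

A: The calculation gives a clear location: at 45% of the stretch of the path in which the bonds change the electronic energy at B3LYP-D3(BJ)/def2-SVP in the gas phase is 69.5 kcal/mol above the minimum at the reactant end of the path, with C4-H1 at 1.27 Å (bond order 0.60), C1-H1 at 1.58 Å (0.32), C3-C4 at 2.13 Å (0.39).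

B: How high is that as a barrier, and does a second level say the same?

A: The calculation gives a barrier of 69.5 kcal/mol in electronic energy above the minimum at the reactant end of the path at B3LYP-D3(BJ)/def2-SVP in the gas phase. Beside it stands a barrier of 76.9 kcal/mol in electronic energy above the minimum at the reactant end of the path at ωB97M-V/def2-TZVP//B3LYP-D3(BJ)/def2-SVP in the gas phase.

B: And the estimate?

A: On the height, the blind forecast of 45.0 kcal/mol for the barrier in electronic energy above the minimum at the reactant end of the path at B3LYP-D3(BJ)/def2-SVP in the gas phase came out 24.5 kcal/mol too low.

B: What about the position of the saddle point?

A: On that question, the blind forecast that the transition state would be late holds: judged by how far the bond changes have come, the transition state is late.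

B: Now look beyond the top. I want to see where H1 sits between C1 and C4, and what is left between the two fragments.

A: Toward the product end, at 75% of the stretch of the path in which the bonds change the electronic energy at B3LYP-D3(BJ)/def2-SVP in the gas phase is 62.0 kcal/mol above the minimum at the reactant end of the path, with C4-H1 at 1.12 Å (bond order 0.82), C1-H1 at 1.86 Å (0.10), C3-C4 at 2.46 Å (0.12).

B: Do the two bonds to H1 go one after the other?

A: According to the calculation, along the path C1-H1 and C4-H1 change together.

B: And the carbon-carbon cleavage against the hydrogen transfer?

A: On the sequence, the blind forecast that C3-C4 would change before C1-H1 along the path has the bond orders at the top leaning against it: they put C1-H1 slightly ahead, though not by enough on every measure for a firm call.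

B: That leaves the form of the path as a whole.

A: On its form, the forecast that the path would run in two stages does not hold: the path has a single stage.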